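Start with what you can read off the drawing, the groups on and next to the reacting atoms: `C1CC1[N+:2](=[CH2:9])[O-:6].COC[N:1]=[CH2:5]>>COC[N:1]1[CH2:9][N:2](C2CC2)[O:6][CH2:5]1`. The step drawn here, read from left to right, is a 1,3-dipolar cycloaddition of a nitrone to an imine. What does the nitrone carry? Its nitrogen, N2, bears a cyclopropyl group and a formal positive charge. O6, bonded to N2, bears the formal negative charge, and the double bond from N2 runs to C9, a methylene end. And the imine? Its nitrogen, N1, bears a methoxymethyl group, and its double bond runs to C5, also a methylene end. Which bonds change? Two new bonds form, C9-N1 and O6-C5. C9-N2 drops to a single bond, and N1-C5 drops to a single bond. What is new in the product? You now have a ring made of N1, C9, N2, O6 and C5. N1 bears the methoxymethyl group, C9 and C5. N2 bears the cyclopropyl group, C9 and O6, and neither N2 nor O6 has a formal charge left. The geometries come from B3LYP-D3(BJ)/def2-SVP; the barriers, electronic energies in the gas phase, count from the separated molecules. The transition state computed for this step is the exo one. Between M06-2X/def2-TZVP and ωB97M-V/def2-TZVP this step's barrier moves by -0.7 kcal/mol: from 13.0 kcal/mol to 12.3 kcal/mol. In its class 65 steps are computed alike, median move -0.7 kcal/mol; eight of ten moves range from -1.1 kcal/mol to -0.3 kcal/mol: this step lies inside that span. For a next step of this class computed alike, add the class's median to its barrier at M06-2X/def2-TZVP and allow 0.4 kcal/mol either way for the barrier at ωB97M-V/def2-TZVP: among the steps counted the allowance covered eight of ten or more. Left as they are, this step's two barriers are 0.7 kcal/mol apart; the class's median added gives a sum of 12.3 kcal/mol, 0.0 kcal/mol away: within the allowance. This step is one of the 65 steps counted.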